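`COC/[CH:9]=[CH:1]/[CH:2]=[CH2:7].FC[CH:8]=[O:6]`

Six atoms make up the ring in which the bonds change: C9, C1, C2 and C7 of the diene `COC/[CH:9]=[CH:1]/[CH:2]=[CH2:7]`, and C8 and O6 of the aldehyde `FC[CH:8]=[O:6]`. The diene carries its methoxymethyl group on C9, and the aldehyde carries a fluoromethyl group on C8.

The two molecules can join in two ways. In the ortho mode, drawn as `COC/[CH:9]=[CH:1]/[CH:2]=[CH2:7].FC[CH:8]=[O:6]>>COC[C@@H:9]1[CH:1]=[CH:2][CH2:7][O:6][C@@H:8]1CF`, C9-C8 forms and C7-O6 forms. In the meta mode, drawn as `COC/[CH:9]=[CH:1]/[CH:2]=[CH2:7].FC[CH:8]=[O:6]>>COC[C@H:9]1[CH:1]=[CH:2][CH2:7][C@H:8](CF)[O:6]1`, C7-C8 forms and C9-O6 forms. Each mode comes in an endo and an exo form. That makes four paths from the same two molecules, with four products: `COC[C@@H]1C=CCO[C@@H]1CF` for endo ortho, `COC[C@H]1C=CC[C@H](CF)O1` for exo meta, `COC[C@H]1C=CC[C@@H](CF)O1` for endo meta and `COC[C@H]1C=CCO[C@@H]1CF` for exo ortho. Each product holds a new ring of six atoms, one of them oxygen.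

The drawings also tell what happens to the old bonds. C1-C2 rises to a double bond. C9-C1 drops to a single bond, and so do C2-C7 and C8-O6.

Which of the four paths has the lowest barrier? Does endo or exo have the lower barrier in the meta mode? How far have the new bonds come at each transition state, and do the two bonds of a pair keep pace?

To follow the new bonds, one definition is needed: by bond order is meant the Wiberg bond order in the IAO basis, at B3LYP-D3(BJ)/def2-SVP. Take the endo ortho path, where C8 meets C9 and O6 meets C7. C9-C8 has made 46% of its change in bond order at the transition state of the endo ortho path, and C7-O6 has made 39% of its change in bond order. The exo meta path joins the atoms the other way, C8 to C7 and O6 to C9. C7-C8 has made 48% of its change in bond order at the transition state of the exo meta path, and C9-O6 has made 30% of its change in bond order. The endo meta path makes those same two bonds. C7-C8 has made 48% of its change in bond order at the transition state of the endo meta path, and C9-O6 has made 31% of its change in bond order. The exo ortho path returns to the bonds of the ortho mode. C9-C8 has made 44% of its change in bond order at the transition state of the exo ortho path, and C7-O6 has made 38% of its change in bond order.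

What do these four transition states come to in energy? Unless something else is named, barriers are counted from the separated molecules and given in electronic energy, in the gas phase, at ωB97M-V/def2-TZVP//B3LYP-D3(BJ)/def2-SVP. Across the four paths, in rising order of the barrier in electronic energy above the separated molecules at ωB97M-V/def2-TZVP//B3LYP-D3(BJ)/def2-SVP in the gas phase: the endo meta path, 18.1 kcal/mol; the exo meta path, 21.4 kcal/mol, and the endo ortho path, 22.3 kcal/mol, about the same; the exo ortho path, 25.0 kcal/mol. The series covers a range of 6.9 kcal/mol between the lowest and the highest value of the barrier in electronic energy above the separated molecules at ωB97M-V/def2-TZVP//B3LYP-D3(BJ)/def2-SVP in the gas phase in the series. Against the endo ortho path, the barrier in electronic energy above the separated molecules at ωB97M-V/def2-TZVP//B3LYP-D3(BJ)/def2-SVP in the gas phase of the endo meta path lies 4.2 kcal/mol below that of the endo ortho path. Against the exo ortho path, the barrier in electronic energy above the separated molecules at ωB97M-V/def2-TZVP//B3LYP-D3(BJ)/def2-SVP in the gas phase of the endo meta path lies 6.9 kcal/mol below that of the exo ortho path. In the meta pair, the barrier in electronic energy above the separated molecules at ωB97M-V/def2-TZVP//B3LYP-D3(BJ)/def2-SVP in the gas phase of the exo meta path lies 3.3 kcal/mol above that of the endo meta path, and the endo meta path is favoured over the exo meta path, of the paths computed.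

What sets the transition states apart? How evenly do the two new bonds form on each path? In rising order of the synchronicity at the transition state: the exo meta path, 0.78, and the endo meta path, 0.79, about the same; the endo ortho path, 0.92, and the exo ortho path, 0.93, about the same. On the meta paths, which new bond has come further? At the transition state of the endo meta path, C7-C8 is further along than C9-O6, and at the transition state of the exo meta path, C9-O6 is less advanced than C7-C8.

And how far along is each transition state as a whole? On average the two forming bonds stand at 42% of their change in bond order at the transition state of the endo ortho path, and the transition state of the endo ortho path is central. Its exo partner has its own figures: on average the two forming bonds stand at 41% of their change in bond order at the transition state of the exo ortho path, and the transition state of the exo ortho path is central. On the meta side, on average the two forming bonds stand at 40% of their change in bond order at the transition state of the endo meta path, and the transition state of the endo meta path is early. For the remaining path, on average the two forming bonds stand at 39% of their change in bond order at the transition state of the exo meta path, and the transition state of the exo meta path is early.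

Now the products. In rising order of the reaction energy in electronic energy between the separate, relaxed molecules of the two sides at ωB97M-V/def2-TZVP//B3LYP-D3(BJ)/def2-SVP in the gas phase: the exo meta path, -30.8 kcal/mol, and the endo meta path, -30.6 kcal/mol, and the endo ortho path, -30.3 kcal/mol, about the same; the exo ortho path, -28.8 kcal/mol.

The method behind the geometries gives barriers of its own. The endo ortho path has a 15.5 kcal/mol barrier in electronic energy above the separated molecules at B3LYP-D3(BJ)/def2-SVP in the gas phase on the endo ortho path. The exo meta path has a 15.0 kcal/mol barrier in electronic energy above the separated molecules at B3LYP-D3(BJ)/def2-SVP in the gas phase on the exo meta path. The endo meta path has an 11.4 kcal/mol barrier in electronic energy above the separated molecules at B3LYP-D3(BJ)/def2-SVP in the gas phase on the endo meta path. The exo ortho path has a 17.7 kcal/mol barrier in electronic energy above the separated molecules at B3LYP-D3(BJ)/def2-SVP in the gas phase on the exo ortho path.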